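Exam question: for the step `CS[C:1](=[S:6])[O:5][c:2]1cccc(-c2ccccc2Cl)c1>>CS[C:1]([S:6][c:2]1cccc(-c2ccccc2Cl)c1)=[O:5]`, where does the transition state lie on the path, and how high is the barrier?

The structures come first. On the left, C1 carries three groups: a methylthio group, S6 through a double bond, and O5 through a single bond. O5 joins C1 to C2, a carbon of a benzene ring. The two ring carbons next to C2 each carry a hydrogen. That ring bears a second benzene ring at the position meta to C2, and the second ring has a chlorine on the carbon next to the bond between the two rings. On the right, C1 still carries the methylthio group, O5 is doubly bonded to C1, and S6 stands between C1 and C2. Both O5 and S6 stay on C1 on both sides, so the ring moves between two atoms attached to the same carbon. As drawn, C2-S6 forms and C2-O5 breaks. In the same step, O5-C1 rises to a double bond and C1-S6 drops to a single bond. The methylthio group stays on C1, and the chlorine stays on its ring.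

The step drawn here, read from left to right, is a 1,3 shift of an aryl group from oxygen to sulfur in O-aryl thiono compounds.

The atoms to watch are C2, O5 and S6. In what follows, energies are given in electronic energy at B3LYP-D3(BJ)/def2-SVP in the gas phase and a barrier is counted from the minimum at the reactant end of the path, unless something else is named. As for the bonds, the bond orders are of Wiberg's kind, in the IAO basis.

How far does C2 stand from S6 and from O5 at the opening of the stretch? At 1% of the stretch of the path in which the bonds change, the electronic energy at B3LYP-D3(BJ)/def2-SVP in the gas phase is 16.2 kcal/mol above the minimum at the reactant end of the path, with C2-S6 at 2.62 Å (bond order 0.06), C2-O5 at 1.46 Å (0.89). The path has a single stage.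

Where does the transition state lie? The transition state comes at 48% of the stretch of the path in which the bonds change. Judged by how far the bond changes have come at the transition state, 53% on average (under 40% early, over 60% late), the transition state is central; the per cent of the stretch says where it lies on the way, which is another measure.

How high is the barrier? The calculation finds a 40.6 kcal/mol barrier in electronic energy above the minimum at the reactant end of the path at B3LYP-D3(BJ)/def2-SVP in the gas phase. Beside it stands a 41.6 kcal/mol barrier in electronic energy above the minimum at the reactant end of the path at ωB97M-V/def2-TZVP//B3LYP-D3(BJ)/def2-SVP in the gas phase.

Past the transition state, the bonds to read are again C2-S6 and C2-O5. At 75% of the stretch of the path in which the bonds change, the electronic energy at B3LYP-D3(BJ)/def2-SVP in the gas phase is 29.2 kcal/mol above the minimum at the reactant end of the path, with C2-S6 at 2.14 Å (bond order 0.84), C2-O5 at 2.12 Å (0.11). At 75% of that stretch the path is not yet at its end: the energy there lies 42.2 kcal/mol above the minimum at the product end of the path. The step has a reaction energy that comes to -13.0 kcal/mol in electronic energy between the minima at the two ends of the path at B3LYP-D3(BJ)/def2-SVP in the gas phase.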